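In `C/[C:6](N[C:1](=O)[OH:7])=[CH:8]/O` the alkene carbon C6 carries a methyl group and the nitrogen of a carbamic acid unit. Its partner C8 carries a hydroxyl group and one hydrogen. The nitrogen links C6 to the carbonyl carbon C1, and C1 in turn holds the hydroxyl oxygen O7. The product `C[C@@:6]1([CH:8](O)[OH:7])N[C:1]1=O` is a three-membered lactam made of C6, the nitrogen and C1, with the methyl group still on C6. C8 now stands outside that ring and bears two hydroxyl groups, one of them the old one and the other O7.

Reading the two drawings against each other gives the changes. C1-C6 forms and closes the small lactam. C8-O7 forms, which places the second hydroxyl group on C8. C1-O7 breaks, so the hydroxyl group leaves the carbonyl carbon as a whole, its hydrogen remaining on O7. C6-C8 drops to a single bond. The four atoms C1, C6, C8 and O7 are joined one to the next by these four bonds, and at the saddle point the reacting atoms form a ring of four atoms. The saddle point and the minima on both sides of it were optimised at B3LYP-D3(BJ)/def2-SVP in the gas phase; each other level enters as a single point on those structures.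

How high is the climb to such a saddle point, and how far does the number depend on the level named with it? For what comes next, energies are given in electronic energy at B3LYP-D3(BJ)/def2-SVP in the gas phase, unless something else is named, and a barrier is counted from the minimum at the reactant end of the path. At the level of the geometries the step has a barrier of 89.3 kcal/mol in electronic energy above the minimum at the reactant end of the path at B3LYP-D3(BJ)/def2-SVP in the gas phase. The same functional and basis set with the dispersion term left out yields a barrier of 89.4 kcal/mol in electronic energy above the minimum at the reactant end of the path at B3LYP/def2-SVP//B3LYP-D3(BJ)/def2-SVP in the gas phase. The third level assigns the step a barrier of 89.1 kcal/mol in electronic energy above the minimum at the reactant end of the path at M06-2X/def2-TZVP//B3LYP-D3(BJ)/def2-SVP in the gas phase.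

What energy separates the two minima? The calculation finds a reaction energy of 34.8 kcal/mol in electronic energy between the minima at the two ends of the path at B3LYP-D3(BJ)/def2-SVP in the gas phase. Next to it stands a reaction energy of 34.9 kcal/mol in electronic energy between the minima at the two ends of the path at B3LYP/def2-SVP//B3LYP-D3(BJ)/def2-SVP in the gas phase. The remaining value is a reaction energy of 30.2 kcal/mol in electronic energy between the minima at the two ends of the path at M06-2X/def2-TZVP//B3LYP-D3(BJ)/def2-SVP in the gas phase.

The shifts of the barrier come in the same order of levels. At B3LYP-D3(BJ)/def2-SVP, in electronic energy, the D3(BJ) dispersion term moves the barrier, counted from the minimum at the reactant end of the path, by 0.1 kcal/mol, which counts as about the same. In electronic energy in the gas phase, the change from B3LYP-D3(BJ)/def2-SVP to M06-2X/def2-TZVP//B3LYP-D3(BJ)/def2-SVP moves the barrier, counted from the minimum at the reactant end of the path, by 0.2 kcal/mol, which counts as about the same.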